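As drawn in `C[C:5]([O:4][CH2:2][C:1](c1cccc([N+](=O)[O-])c1)=[CH2:7])=[S:6]>>C[C:5](=[O:4])[S:6][CH2:7][C:1](c1cccc([N+](=O)[O-])c1)=[CH2:2]`, C5 carries a methyl group, a double bond to the sulfur atom S6 and a single bond to the oxygen atom O4. O4 leads on to the methylene carbon C2, and C2 is joined to C1. C1 carries a phenyl ring with a nitro group meta to C1, and it has a double bond to the terminal methylene carbon C7. The reactant is a thionoacetate ester of an allylic alcohol, with the aryl group on the middle carbon of the allyl part. The reaction moves this allyl part from oxygen to sulfur within one molecule, and it is drawn as one step. The bond S6-C7 forms between the sulfur atom and the terminal methylene carbon, and O4-C2 breaks in the same step. The six atoms S6, C5, O4, C2, C1 and C7 make up the ring in which these bonds change. In that ring, C5-O4 rises to a double bond and S6-C5 drops to a single bond. On the allyl part, C2-C1 rises to a double bond and C1-C7 drops to a single bond. The product is a thioacetate ester: C5 now bears a carbonyl oxygen, S6 bears the allyl part, and C2 is the new terminal methylene carbon.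

This reaction's class has a card (the numbers of one class's reactions, counted together), which rests on 34 reactions of our own computing; each is, as drawn, a [3,3] rearrangement of an O-allylic thiono compound to the S-allylic thiolo compound, drawn as one step; they all start from an O-allyl thionoacetate with a group on the middle carbon of the allyl part; for each the path counted is the one that passes through a chair-shaped saddle point. At ωB97M-V/def2-TZVP//B3LYP-D3(BJ)/def2-SVP in the gas phase, all energies are electronic; a barrier counts from the minimum at the reactant end of the path. With 33.3 kcal/mol as their median, eight of ten of the card's barriers fall between 32.5 kcal/mol and 35.9 kcal/mol. Tried on its own members, each left out in turn, the median of the others misses the calculated barrier by 1.5 kcal/mol on the mean; 76% of these estimates lie within two kcal/mol. Left out in its turn, this reaction is given 33.4 kcal/mol. This reaction's barrier from the calculation itself is 32.3 kcal/mol. That lies under the lower end of the span of the card's middle eight tenths. Estimate and calculation lie 1.1 kcal/mol apart, the estimate too high; on the mean the card errs by 1.5 kcal/mol, so this miss is the smaller. At the saddle point, S6-C7 measures 2.55 Å to 2.63 Å in eight of ten of the card's reactions, 2.59 Å by the card's estimate and 2.57 Å in the calculation; O4-C2 measures 1.88 Å to 1.91 Å in eight of ten of the card's reactions, 1.89 Å by the card's estimate and 1.88 Å in the calculation.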